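Start with the bonds that have to be made in `Brc1ccc([C:2]#[N+:6][S-:4])cc1.CC(C)(C)[C:9]#[CH:1]>>CC(C)(C)[c:9]1[s:4][n:6][c:2](-c2ccc(Br)cc2)[cH:1]1`: C2-C1 and S4-C9. As drawn, from left to right, this step is a 1,3-dipolar cycloaddition of a nitrile sulfide to an alkyne.

Read the two partners off the drawing with me, one at a time. The first, `[S-:4][N+:6]#[C:2]c1ccc(Br)cc1`, is the nitrile sulfide. Its three reacting atoms run in a chain: C2, N6, S4. C2 and N6 are joined by a triple bond, N6 carries the formal positive charge, and S4, at the end of the chain, carries the formal negative charge. What stands on C2? A phenyl ring, with a bromine at its para position. N6 and S4 carry no group at all.

The second partner, `[CH:1]#[C:9]C(C)(C)C`, is the alkyne, with its triple bond between C1 and C9. C1 carries one hydrogen. C9 carries a tert-butyl group.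

Which end meets which? C2 bonds to C1, the end with the hydrogen. S4 bonds to C9, the end with the tert-butyl group. So each new bond joins one end of the chain to one end of the alkyne, and you can see that the carbon bearing the bromophenyl group ends up beside the carbon bearing the hydrogen.

And what has to be broken? Nothing comes apart outright: no atom leaves, and every atom of both partners stands in the product. The change in the old bonds lies at C2-N6 and C1-C9, each drawn as a triple bond in its partner and as a ring bond in the product, `CC(C)(C)c1cc(-c2ccc(Br)cc2)ns1`.

That product holds a five-membered ring. Walk round it from the sulfur: S4, N6, C2, C1, C9, and back to S4. The bromophenyl group is still on C2, the tert-butyl group is still on C9, and the hydrogen is still on C1, which lies between those two substituted carbons. The formal charges on N6 and S4 are gone from the drawing.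

Where, on the path from these two partners to that product, does the saddle point lie?

Counted from the complex of the two partners, the energies are electronic, at B3LYP-D3(BJ)/def2-SVP in the gas phase; how far a bond has come is measured by the share made of its change in Wiberg bond order from end to end of the path. 14.1 kcal/mol is the barrier, -73.9 kcal/mol the reaction energy. At the saddle point C2-C1 measures 2.25 Å (bond order 0.25) and S4-C9 measures 2.93 Å (bond order 0.18). There the two forming bonds have come 18% of their way on the mean; in its class, 205 steps computed alike, the median is 18% and eight of ten lie between 16% and 20%: this step lies inside that span. Up to a reaction energy of -75.4 kcal/mol, their median, these steps make up the more downhill half, with saddle points at a median of 17%; the other half at 19%: in this class the bonds have come less far at the saddle points of the more downhill steps; this step is of the less downhill half. Beside two other classes computed alike, from the most downhill on, each with its median reaction energy and the median of how far the bonds have come at its saddle points: this step's class, 205 steps: -75.4 kcal/mol, 18%; a 1,3-dipolar cycloaddition of an azimine to an alkene, 45 steps: -26.9 kcal/mol, 39%; a 1,3-dipolar cycloaddition of nitrous oxide to an alkene, 71 steps: +0.9 kcal/mol, 42%. A next step of this step's class has 2 points to allow for around the class's median: eight of ten or more of its steps keep within that; less far the more downhill that next step is. At the more reliable ωB97M-V/def2-TZVP the median reaction energy for the 1,3-dipolar cycloaddition of nitrous oxide to an alkene would be about -5 kcal/mol in place of +0.9 kcal/mol, so over half of the steps counted for it are downhill, not uphill.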